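Exam question: for the step `N#CC[C:4]1=[C:7](Cl)[CH2:2][O:8][C:9](=O)[CH2:3]1>>N#CC[C:4]([C:7](Cl)=[CH2:2])=[CH2:3].O=[C:9]=[O:8]`, which bonds change, how high is the barrier, and in what order do the bonds go?

Begin with the groups on the ring. C4 carries the cyanomethyl group, whose cyano group stands one methylene away from the ring, and C7 carries the chlorine. C4 and C7 are joined by the ring double bond. C7 is bonded to the methylene carbon C2, which is bonded to the ring oxygen O8. C4 is bonded to the methylene carbon C3, which is bonded to the carbonyl carbon C9. O8 and C9, with the carbonyl oxygen on C9, form the ester group. The ring as drawn has six members. On the right-hand side, C2, C7, C4 and C3 make up the chain of the diene, and C9 leaves with O8 and the carbonyl oxygen as carbon dioxide. The chlorine on C7 and the cyanomethyl group on C4 stand on the two inner carbons of that diene.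

C2-O8 breaks and C3-C9 breaks. C3-C4 rises to a double bond, C7-C2 rises to a double bond and O8-C9 rises to a double bond. C4-C7 drops to a single bond.

The step drawn here, read from left to right, is a retro-hetero-Diels-Alder loss of carbon dioxide from a 3,6-dihydro-2-pyranone to a diene.

From the structures alone one would expect a pericyclic process with a single transition state, reached in one stage and with no intermediate. The forecaster reasoned that the two bonds would stretch in a linked way, though not perfectly evenly. The forecaster argued that C2-O8 would be strongly polarized. It reasoned that the adjacent C7 would assist the stretching of that bond, since the departing oxygen would leave behind a well stabilized allylic fragment. It thought that C3-C9 would be a plain carbon-carbon bond, whose cleavage would gain stabilization only once the diene was largely formed. The forecaster concluded that C2-O8 would break ahead of C3-C9. The forecaster pictured a central transition state. The forecaster reasoned that the barrier would have to pay for stretching two sigma bonds and opening the ring.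

Now to the calculated path. For its energies, the level is B3LYP-D3(BJ)/def2-SVP in the gas phase and the energies are given in electronic energy, unless something else is named; a barrier is counted from the minimum at the reactant end of the path. For the state of the bonds, the charges are IAO charges and the bond orders are of Wiberg's kind, in the IAO basis.

The two bonds to watch along the path are the two that break, and each point gives their length and bond order beside the energy. Along the path, 4% into the stretch of the path in which the bonds change, the electronic energy at B3LYP-D3(BJ)/def2-SVP in the gas phase stands at 15.9 kcal/mol above the minimum at the reactant end of the path; C3-C9 is 1.53 Å long (bond order 0.93), C2-O8 is 1.61 Å long (0.85).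

The next place to look at is the same pair of ring bonds. 51% into that stretch the energy stands at 43.6 kcal/mol; C3-C9 is 1.77 Å long (bond order 0.62), C2-O8 is 2.14 Å long (0.32). At 51% of that stretch the path is not yet at its end: the energy there lies 42.9 kcal/mol above the minimum at the product end of the path. The step has a reaction energy of 0.7 kcal/mol in electronic energy between the minima at the two ends of the path at B3LYP-D3(BJ)/def2-SVP in the gas phase.

How high is the climb? The calculation gives a 43.7 kcal/mol barrier in electronic energy above the minimum at the reactant end of the path at B3LYP-D3(BJ)/def2-SVP in the gas phase. Beside that barrier stands a 48.9 kcal/mol barrier in electronic energy above the minimum at the reactant end of the path at ωB97M-V/def2-TZVP//B3LYP-D3(BJ)/def2-SVP in the gas phase. For the height of the climb, the blind forecast of 36.0 kcal/mol for the barrier in electronic energy above the minimum at the reactant end of the path at B3LYP-D3(BJ)/def2-SVP in the gas phase lies 7.7 kcal/mol under the calculated value.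

Where on the path does the transition state lie? The transition state lies at 52% of the stretch of the path in which the bonds change. The blind forecast that the transition state would be central holds: judged by how far the bond changes have come, the transition state is central.

And do the two breaking bonds change together or one after the other? C2-O8 reaches half of its change at 42% of the stretch of the path in which the bonds change, and C3-C9 reaches half of its change at 59% of that stretch. At the transition state, C2-O8 is further along than C3-C9. Turning to the sequence: the blind forecast that C2-O8 would change before C3-C9 along the path holds: along the path C3-C9 lags behind C2-O8. As for the shape of the path, the forecast that the path would run in one stage holds: along the path the bonds change in one stage.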